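Which bonds have to be made and broken in `[BH3-:3][NH3+:4].COC(OC)/[CH:6]=[N:5]/C>>[BH2:3][NH2:4].COC(OC)[CH2:6][NH:5]C`? The step drawn here, read from left to right, is a transfer of two hydrogens from an amine borane to an imine. You have two molecules on the left. The amine borane `[BH3-:3][NH3+:4]` carries a formal negative charge on B3 and a formal positive charge on N4, and each of these atoms holds three hydrogens. The imine `COC(OC)/[CH:6]=[N:5]/C` has its double bond between C6 and N5. What sits on those two atoms? N5 bears a methyl group; C6 bears one hydrogen and a carbon with two methoxy groups. Now follow the hydrogens. Where does H4 go? It passes from N4 to N5: H4-N4 breaks and H4-N5 forms. And H3? It passes from B3 to C6: B3-H3 breaks and H3-C6 forms. C6-N5 drops to a single bond. On the right you find `[BH2:3][NH2:4]`, with two hydrogens on B3, two on N4 and both atoms neutral as drawn, and the amine `COC(OC)[CH2:6][NH:5]C`, where N5 carries the former H4 and the methyl group and C6 holds the former H3 and one other hydrogen. One level serves throughout, B3LYP-D3(BJ)/def2-SVP, and the energies are electronic; a solvent model enters by single points alone, on the geometries optimised in the gas phase; the zero of every barrier is the separated molecules. The barrier of this step is 3.4 kcal/mol in the gas phase, 9.5 kcal/mol in a conductor-like polarizable continuum model of toluene; the shift with the change of medium is +6.1 kcal/mol. Across the 117 steps counted in this class, the median shift of the barrier is +5.2 kcal/mol; eight of ten lie between +3.7 kcal/mol and +6.1 kcal/mol; this step, itself counted, lies at the upper edge of that span. Should a further step of the class come up, the class's rule gives that step's barrier in the conductor-like model of toluene as the one in the gas phase plus 5.2 kcal/mol; the margin that goes with the estimate is 1.5 kcal/mol, the farthest that the span runs from its median; such a margin leaves the continuum model's own error aside. For the step at hand, 3.4 kcal/mol plus 5.2 kcal/mol gives 8.6 kcal/mol, and the calculation in the conductor-like model of toluene has 9.5 kcal/mol; the two lie 0.9 kcal/mol apart, inside the margin; with nothing added the gap would be 6.1 kcal/mol. On the same geometries the more reliable ωB97M-V/def2-TZVP gives this step a gas-phase barrier of 12.0 kcal/mol.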